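Bonds made and broken, labels as in `CCCc1ccc([N:8]2[CH2:7][C:2]2(C#N)C#N)cc1>>CCCc1ccc([N+:8](=[CH2:7])[C-:2](C#N)C#N)cc1`: C2-C7 and N8-C7. As drawn, from left to right, this step is a ring opening of an aziridine to an azomethine ylide.

Note to self, the reactant first. It is a neutral molecule built around a three-membered ring of N8, C7 and C2, one nitrogen and two carbons. N8 has three neighbours: C7, C2 and a carbon of a benzene ring. That benzene ring has a straight propyl chain at the position para to N8. C7 is the ring's methylene carbon: two hydrogens, plus its bonds to N8 and C2. C2 is the ring carbon with two cyano groups on it and no hydrogen, so its four neighbours are N8, C7 and the two cyano carbons.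

Now the changes. C2-C7 breaks: that is the carbon-carbon edge of the ring, the link between the methylene carbon and the carbon with the cyano groups. N8-C7 rises to a double bond. The third edge of the ring, from N8 to C2, stays a single bond as drawn, so the ring is gone and an open chain of C7, N8 and C2 remains, with N8 in the middle.

New in the product: the double bond between N8 and C7, a formal positive charge on N8 and a formal negative charge on C2, which now has three neighbours. The two formal charges cancel, and the propyl-substituted benzene ring stays on N8. Reactant and product are isomers, one molecule on each side.

Both barriers are electronic energies in the gas phase, counted from the reactant at its lowest located minimum, on geometries from B3LYP-D3(BJ)/def2-SVP. At B3LYP-D3(BJ)/def2-SVP this step's barrier is 24.2 kcal/mol, at ωB97M-V/def2-TZVP 32.2 kcal/mol: a move by +8.0 kcal/mol. The class's own record, 57 steps computed alike: a median move of +8.1 kcal/mol, eight of ten from +7.3 kcal/mol to +8.3 kcal/mol: this step lies inside that span. A next step of this class computed alike: its barrier at B3LYP-D3(BJ)/def2-SVP plus the class's median, give or take 0.8 kcal/mol, is what to expect at ωB97M-V/def2-TZVP: it held in eight of ten or more of these steps. On this step itself 24.2 kcal/mol with the median added gives 32.3 kcal/mol, 0.1 kcal/mol from the 32.2 kcal/mol at ωB97M-V/def2-TZVP: within that allowance.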